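`CC(=O)/[CH:4]=[N+:8](\C)[CH2-:6].CO/[CH:5]=[CH:1]/C`

What does replacing the methyl group on C5 by a methoxy group do to the barrier and the transition state of this ring-forming addition to a dipole? As drawn, the methoxy member is `CC(=O)/[CH:4]=[N+:8](\C)[CH2-:6].CO/[CH:5]=[CH:1]/C>>CO[C@@H:5]1[CH2:6][N:8](C)[C@@H:4](C(C)=O)[C@H:1]1C` and the methyl member is `CC(=O)/[CH:4]=[N+:8](\C)[CH2-:6].C/[CH:1]=[CH:5]/C>>CC(=O)[C@@H:4]1[N:8](C)[CH2:6][C@@H:5](C)[C@@H:1]1C`. In both members C4 carries an acetyl group and a hydrogen, N8 carries a methyl group, and C6 is the methylene end of the dipole. On the alkene, C1 carries a methyl group in both members, and C5 carries the group that varies. Two bonds form, C4-C1 and C6-C5, and C1-C5 and C4-N8 each drop to a single bond. Each product holds a five-membered ring with one nitrogen in it. The varied group therefore sits directly on an atom that takes part in a new bond, and next to C1, the alkene end of the other new bond.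

The forecaster reasoned that the acetyl group on C4 would leave the dipole electron-poor. It expected the oxygen lone pair of the methoxy group to raise the filled alkene orbital and to concentrate density on C1. The alkene of the methyl member was thought to offer no strong donor. The forecaster reasoned that a charge-transfer interaction would help the methoxy transition state and that the methyl member would lack it. The forecaster concluded that the methoxy member would have the lower barrier by a clear margin.

Unless something else is named, an energy here is an electronic energy at ωB97M-V/def2-TZVP on geometries from B3LYP-D3(BJ)/def2-SVP in the gas phase and a barrier is counted from the separated molecules. The blind forecast that the methoxy member would have the lower barrier does not hold: the barrier in electronic energy above the separated molecules at ωB97M-V/def2-TZVP//B3LYP-D3(BJ)/def2-SVP in the gas phase for the methoxy member, 8.6 kcal/mol, is higher than that for the methyl member, 6.7 kcal/mol. As to the size of the gap, the blind forecast of 4.0 kcal/mol for the gap by which the methoxy member would lie below the other, both barriers taken in electronic energy above the separated molecules at ωB97M-V/def2-TZVP//B3LYP-D3(BJ)/def2-SVP in the gas phase, came out 5.9 kcal/mol too large. In the calculation, the barrier in electronic energy above the separated molecules at ωB97M-V/def2-TZVP//B3LYP-D3(BJ)/def2-SVP in the gas phase of the methoxy member lies 1.9 kcal/mol above that of the methyl member. On the same geometries, the barrier in electronic energy above the separated molecules at B3LYP-D3(BJ)/def2-SVP in the gas phase for the methyl member, 2.7 kcal/mol, is lower than that for the methoxy member, 5.1 kcal/mol.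

Now the transition states. The bond orders are of Wiberg's kind, in the IAO basis, at B3LYP-D3(BJ)/def2-SVP. Of the two forming bonds, C6-C5 ends on the carbon that carries the varied group, and the inquiry opens there. The two members are about the same in the C6-C5 distance and the mean share of their change in bond order that the two forming bonds have made, all at the transition state. The other forming bond is C4-C1, whose end C1 stands next to the varied group. C4-C1 at the transition state of the methoxy member, 2.37 Å, is shorter than that bond at the transition state of the methyl member, 2.49 Å. Within the methoxy member, C6-C5 at the transition state of the methoxy member, 2.24 Å, is shorter than C4-C1, 2.37 Å. Within the methyl member, C6-C5 at the transition state of the methyl member, 2.21 Å, is shorter than C4-C1, 2.49 Å. On how evenly the two bonds change, the synchronicity at the transition state of the methoxy member, 0.89, is larger than that at the transition state of the methyl member, 0.81. As for the position on the path, the transition state is early in both members. For the whole step, the reaction energy in electronic energy between the separate, relaxed molecules of the two sides at ωB97M-V/def2-TZVP//B3LYP-D3(BJ)/def2-SVP in the gas phase for the methyl member, -59.6 kcal/mol, is lower than that for the methoxy member, -56.5 kcal/mol.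

And the C4-C1 distance at the transition state, does it go along with the barrier?

In this pair the lower barrier in electronic energy above the separated molecules at ωB97M-V/def2-TZVP//B3LYP-D3(BJ)/def2-SVP in the gas phase goes with the longer C4-C1 distance at the transition state.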